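In `C/[N:3]=[C:7](/C)N[C:6](=O)[OH:1]`, N3 carries a methyl group and is doubly bonded to C7. C7 carries a second methyl group and a nitrogen with one hydrogen, and that nitrogen leads on to C6. C6 is a carboxyl carbon: it holds a doubly bonded oxygen and the hydroxyl oxygen O1.

Which bonds must change to reach `C[N:3]([OH:1])[C:7]1(C)N[C:6]1=O`? The hydroxyl group leaves the carboxyl carbon, so C6-O1 breaks. It ends on the imine nitrogen, where O1-N3 forms. C6-C7 forms as well, and with the nitrogen that already links these two carbons a ring of three atoms closes in the product. C7-N3 drops to a single bond.

What do the reacting atoms look like at the top of the path? O1, N3, C7 and C6 form a ring of four atoms at the saddle point. The saddle point and the minima on both sides of it were optimised at B3LYP-D3(BJ)/def2-SVP; every other level enters as a single point on those geometries.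

How high is the climb, and how much does the number move when the level is changed? An agreement on the energies comes before any of them: unless something else is named, an energy here is an electronic energy at B3LYP-D3(BJ)/def2-SVP in the gas phase, and a barrier is counted from the minimum at the reactant end of the path.

What does the dispersion term do to this barrier? The calculation gives a plain answer: at B3LYP-D3(BJ)/def2-SVP, in electronic energy, the D3(BJ) dispersion term moves the barrier, counted from the minimum at the reactant end of the path, by 0.3 kcal/mol, which counts as about the same.

What happens on going to the second level? According to the calculation, going from B3LYP-D3(BJ)/def2-SVP to M06-2X/def2-TZVP//B3LYP-D3(BJ)/def2-SVP, in electronic energy in the gas phase, raises the barrier, counted from the minimum at the reactant end of the path, by 6.9 kcal/mol.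

And on going to the third? Here the calculation finds that going from B3LYP-D3(BJ)/def2-SVP to ωB97M-V/def2-TZVP//B3LYP-D3(BJ)/def2-SVP, in electronic energy in the gas phase, raises the barrier, counted from the minimum at the reactant end of the path, by 2.4 kcal/mol.

Where do the barriers themselves stand, taken in the same order of levels? The calculation finds that on the geometries optimised at B3LYP-D3(BJ)/def2-SVP, the saddle point's and those of the minima on both sides, the barrier in electronic energy above the minimum at the reactant end of the path in the gas phase comes to 124.5 kcal/mol at B3LYP-D3(BJ)/def2-SVP, 124.7 kcal/mol at B3LYP/def2-SVP, 131.4 kcal/mol at M06-2X/def2-TZVP and 126.9 kcal/mol at ωB97M-V/def2-TZVP.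

Where does the product lie relative to the reactant? At the geometry's own level the calculation gives a reaction energy of 82.5 kcal/mol in electronic energy between the minima at the two ends of the path at B3LYP-D3(BJ)/def2-SVP in the gas phase. With the dispersion term left out it gives a reaction energy of 82.6 kcal/mol in electronic energy between the minima at the two ends of the path at B3LYP/def2-SVP//B3LYP-D3(BJ)/def2-SVP in the gas phase. The next single points give a reaction energy of 80.5 kcal/mol in electronic energy between the minima at the two ends of the path at M06-2X/def2-TZVP//B3LYP-D3(BJ)/def2-SVP in the gas phase. The remaining single points give a reaction energy of 80.0 kcal/mol in electronic energy between the minima at the two ends of the path at ωB97M-V/def2-TZVP//B3LYP-D3(BJ)/def2-SVP in the gas phase.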